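Student: People quote "the barrier" of this step, but which number is that?

Tutor: Start from the structures. In `COC(=O)[N:8]=[N+:7]=[N-:9].CN(C)[CH:2]=[CH2:6]>>COC(=O)[N:8]1[N:7]=[N:9][C@H:2](N(C)C)[CH2:6]1` two bonds have to be made, N8-C6 and N9-C2. N8-N7 drops to a single bond, and C6-C2 drops to a single bond. N8 bears the methoxycarbonyl group, and C2 bears the dimethylamino group. The product `COC(=O)N1C[C@@H](N(C)C)N=N1` has a five-membered ring. The step drawn here, read from left to right, is a 1,3-dipolar cycloaddition of an azide to an alkene.

Now for your question. How high does the saddle point stand over the separated molecules? What happens to that number when the kind of energy changes? And what happens when the level of theory changes on the same geometries?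

We need a convention before we can quote anything. Here, what follows is electronic energy at ωB97M-V/def2-TZVP on geometries from B3LYP-D3(BJ)/def2-SVP in the gas phase, with each barrier counted from the separated molecules, wherever nothing else is named. On that convention, the calculation gives a 24.3 kcal/mol barrier in electronic energy above the separated molecules at ωB97M-V/def2-TZVP//B3LYP-D3(BJ)/def2-SVP in the gas phase.

Let us go from one kind of energy to the next. The first step away from the bare electronic energy brings in the zero-point term, and the saddle point then stands at a 25.1 kcal/mol barrier in electronic energy with zero-point energy above the separated molecules at ωB97M-V/def2-TZVP//B3LYP-D3(BJ)/def2-SVP in the gas phase. The enthalpy of activation is the enthalpy difference between the transition state and the reactants. For this step the calculation has a 24.8 kcal/mol barrier in enthalpy above the separated molecules at ωB97M-V/def2-TZVP//B3LYP-D3(BJ)/def2-SVP in the gas phase. Free energy is the next kind, and here we meet a 36.9 kcal/mol barrier in free energy (harmonic, 1 atm) above the separated molecules at ωB97M-V/def2-TZVP//B3LYP-D3(BJ)/def2-SVP in the gas phase. A different treatment of the low modes gives a 38.1 kcal/mol barrier in free energy (low modes after Grimme, 1 atm) above the separated molecules at ωB97M-V/def2-TZVP//B3LYP-D3(BJ)/def2-SVP in the gas phase. The standard state is the last choice on our way. With the harmonic treatment, the saddle point stands at a 35.0 kcal/mol barrier in free energy (harmonic, 1 M) above the separated molecules at ωB97M-V/def2-TZVP//B3LYP-D3(BJ)/def2-SVP in the gas phase. With the low-mode treatment, the calculation has a 36.2 kcal/mol barrier in free energy (low modes after Grimme, 1 M) above the separated molecules at ωB97M-V/def2-TZVP//B3LYP-D3(BJ)/def2-SVP in the gas phase.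

Next, keep the structures and change the level of theory. Level after level on the same structures (the saddle point and the minima on both sides, from B3LYP-D3(BJ)/def2-SVP), the barrier in electronic energy above the separated molecules in the gas phase reads 15.7 kcal/mol at B3LYP-D3(BJ)/def2-SVP, 20.0 kcal/mol at PBE0-D3(BJ)/def2-TZVP, 22.0 kcal/mol at ωB97X-D/6-311+G(d,p), 25.5 kcal/mol at ωB97X-D/def2-TZVP and 24.3 kcal/mol at ωB97M-V/def2-TZVP. Each shift can also be read against the level of the geometries. To begin with, in electronic energy in the gas phase, the change from B3LYP-D3(BJ)/def2-SVP to PBE0-D3(BJ)/def2-TZVP//B3LYP-D3(BJ)/def2-SVP raises the barrier, counted from the separated molecules, by 4.3 kcal/mol. Next in line, in electronic energy in the gas phase, the change from B3LYP-D3(BJ)/def2-SVP to ωB97X-D/6-311+G(d,p)//B3LYP-D3(BJ)/def2-SVP raises the barrier, counted from the separated molecules, by 6.3 kcal/mol. Finally, in electronic energy in the gas phase, the change from B3LYP-D3(BJ)/def2-SVP to ωB97X-D/def2-TZVP//B3LYP-D3(BJ)/def2-SVP raises the barrier, counted from the separated molecules, by 9.8 kcal/mol.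

Where does the step lead once the ring has closed? The path has a -16.1 kcal/mol reaction energy in electronic energy between the minima at the two ends of the path at B3LYP-D3(BJ)/def2-SVP in the gas phase. The step ends with a -21.6 kcal/mol reaction energy in electronic energy between the minima at the two ends of the path at ωB97M-V/def2-TZVP//B3LYP-D3(BJ)/def2-SVP in the gas phase.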